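`C[C:7]([CH:3]=[CH2:6])=[CH2:2].CN(C)C(=O)[CH:9]=[CH2:5]`

The diene carries one group, on C7, and the two members differ only there: a methyl group in `[CH2:6]=[CH:3][C:7](=[CH2:2])C`, a trifluoromethyl group in `[CH2:6]=[CH:3][C:7](=[CH2:2])C(F)(F)F`. The partner in both is `[CH2:5]=[CH:9]C(=O)N(C)C`, whose dimethylamide group sits on C9, itself a reacting atom. C7 gains no new bond, but it stands next to C2, and C2 is the diene end that bonds to C9. The other diene end, C6, bonds to C5, the methylene end of the partner.

What must change on the way to the product? Two bonds form, C6-C5 and C2-C9. At the transition state the reacting atoms make a ring of six atoms; the approach is endo, and the amide carbonyl group is s-cis to the C5-C9 double bond. In the product C2-C7, C3-C6 and C5-C9 have dropped to single bonds, C3-C7 is the double bond, and the group sits on C7.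

What would one expect from the swap of groups? The forecaster reasoned that a methyl group would push electron density into the diene and raise its occupied frontier orbital. It reasoned that a trifluoromethyl group would pull density out and widen the gap to the empty orbital of the amide partner. The forecaster thought this orientation should suit the trifluoromethyl diene better, and it expected that to offset part of the deactivation. The forecaster concluded that the methyl member would have the lower barrier, and it guessed a definite gap between the two.

As for the barriers, barriers are counted from the separated molecules; unless something else is named they are given in electronic energy, in the gas phase, at ωB97M-V/def2-TZVP//B3LYP-D3(BJ)/def2-SVP. The blind forecast that the methyl member would have the lower barrier does not hold: the barrier in electronic energy above the separated molecules at ωB97M-V/def2-TZVP//B3LYP-D3(BJ)/def2-SVP in the gas phase for the methyl member, 16.6 kcal/mol, is higher than that for the trifluoromethyl member, 13.7 kcal/mol. On the size of the gap, the blind forecast of 2.0 kcal/mol for the gap by which the methyl member would lie below the other, both barriers taken in electronic energy above the separated molecules at ωB97M-V/def2-TZVP//B3LYP-D3(BJ)/def2-SVP in the gas phase, came out 4.9 kcal/mol too large.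

How far apart do the two members stand? The barrier in electronic energy above the separated molecules at ωB97M-V/def2-TZVP//B3LYP-D3(BJ)/def2-SVP in the gas phase of the trifluoromethyl member lies 2.9 kcal/mol below that of the methyl member.

What happens at the bonds that form? The group stands beside C2, and the question goes to C2-C9 at the transition state. By bond order is meant the Wiberg bond order in the IAO basis, at B3LYP-D3(BJ)/def2-SVP. The two members are about the same in the C2-C9 distance and the mean share of their change in bond order that the two forming bonds have made, all at the transition state.

Across the diene stands the other new bond. C6-C5 at the transition state of the methyl member, 2.08 Å, is shorter than that bond at the transition state of the trifluoromethyl member, 2.15 Å. Within the members, C6-C5 at the transition state of the trifluoromethyl member, 2.15 Å, is shorter than C2-C9, 2.41 Å, and C6-C5 at the transition state of the methyl member, 2.08 Å, is shorter than C2-C9, 2.44 Å. At the transition state of the methyl member, C6-C5 is further along than C2-C9.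

How evenly do the two new bonds change? The synchronicity at the transition state of the trifluoromethyl member, 0.82, is larger than that at the transition state of the methyl member, 0.76. And where on the path does each saddle point stand? The transition state is early in both members.

Where does the step end? The reaction energy in electronic energy between the separate, relaxed molecules of the two sides at ωB97M-V/def2-TZVP//B3LYP-D3(BJ)/def2-SVP in the gas phase for the methyl member, -47.9 kcal/mol, is higher than that for the trifluoromethyl member, -51.3 kcal/mol.

One further pair of barriers remains. The barrier in electronic energy above the separated molecules at B3LYP-D3(BJ)/def2-SVP in the gas phase for the methyl member, 9.3 kcal/mol, is higher than that for the trifluoromethyl member, 6.3 kcal/mol.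

Does the barrier go along with the C6-C5 distance at the transition state here?

In this pair the lower barrier in electronic energy above the separated molecules at ωB97M-V/def2-TZVP//B3LYP-D3(BJ)/def2-SVP in the gas phase goes with the longer C6-C5 distance at the transition state.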